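`COC(=O)c1cccc(-[c:4]2[n:1][s:5][c:9](=O)[o:7]2)c1`

Take nothing on trust and begin with the drawing. The reactant holds a ring of five atoms. An aryl group sits on C4, and that aryl ring carries an ester group meta to it. N1 and O7 flank C4, while S5 and O7 flank C9. C9 also bears a carbonyl oxygen outside the ring, and N1 is bonded to S5. As drawn: `COC(=O)c1cccc(-[c:4]2[n:1][s:5][c:9](=O)[o:7]2)c1>>COC(=O)c1cccc([C:4]#[N+:1][S-:5])c1.O=[C:9]=[O:7]`. As drawn, from left to right, this step is a loss of carbon dioxide from a 1,3,4-oxathiazol-2-one to a nitrile sulfide. Two bonds break, C4-O7 and S5-C9, and no bond forms.

The forecaster reasoned that S5-C9 would be the weakest link of the ring. It reasoned that stretching this bond would let C9 begin to straighten toward carbon dioxide. It thought that O7 would meanwhile stay bound to C4. The forecaster argued that the ring nitrogen and the aryl group would reinforce C4-O7. The forecaster concluded that S5-C9 would change before C4-O7. The forecaster reasoned that the stability of carbon dioxide and the instability of the nitrile sulfide would roughly cancel, so the transition state should sit near the middle of the path. It assumed that a ring fragmentation of this kind would need high temperature, and that its barrier would reflect this. The forecaster pictured both bonds breaking in one continuous motion over a single saddle, so the path should run in one stage.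

Now to the path. From here on, energies are given in electronic energy at B3LYP-D3(BJ)/def2-SVP in the gas phase, unless something else is named, and a barrier is counted from the minimum at the reactant end of the path. Likewise, the bond orders are of Wiberg's kind, in the IAO basis and the charges are IAO charges.

Where do C4-O7 and S5-C9 stand near the reactant end? 1% into the stretch of the path in which the bonds change, the electronic energy at B3LYP-D3(BJ)/def2-SVP in the gas phase stands at 6.5 kcal/mol above the minimum at the reactant end of the path; C4-O7 is 1.45 Å long (bond order 0.96), S5-C9 is 1.85 Å long (0.98).

Where does the transition state lie? The transition state lies at 49% of the stretch of the path in which the bonds change. The blind forecast that the transition state would be central does not hold: judged by how far the bond changes have come at the transition state, 62% on average (under 40% early, over 60% late), the transition state is late; the per cent of the stretch says where it lies on the way, which is another measure.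

How high is that saddle? The calculation first offers a barrier in electronic energy above the minimum at the reactant end of the path at ωB97M-V/def2-TZVP//B3LYP-D3(BJ)/def2-SVP in the gas phase that comes to 41.9 kcal/mol. The geometry's own level shows a barrier in electronic energy above the minimum at the reactant end of the path at B3LYP-D3(BJ)/def2-SVP in the gas phase that comes to 34.2 kcal/mol. The blind forecast of 31.0 kcal/mol for the barrier in electronic energy above the minimum at the reactant end of the path at B3LYP-D3(BJ)/def2-SVP in the gas phase was 3.2 kcal/mol too low.

At the saddle itself, which of the two breaking bonds has come further? At the transition state, C4-O7 is further along than S5-C9. And along the stretch as a whole, where does each bond reach its midpoint? C4-O7 reaches half of its change at 33% of the stretch of the path in which the bonds change, and S5-C9 reaches half of its change at 48% of that stretch. The blind forecast that S5-C9 would change before C4-O7 along the path does not hold: along the path S5-C9 lags behind C4-O7.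

What of the shape of the path? The forecast that the path would run in one stage holds: along the path the bonds change in one stage.

What is left of C4-O7 and S5-C9 on the far side of the saddle? 75% into the stretch of the path in which the bonds change, the electronic energy at B3LYP-D3(BJ)/def2-SVP in the gas phase stands at 28.3 kcal/mol above the minimum at the reactant end of the path; C4-O7 is 2.29 Å long (bond order 0.07), S5-C9 is 2.46 Å long (0.25). The point at 75% of that stretch is not the path's end: its energy stands 19.6 kcal/mol above the minimum at the product end of the path. For the whole step the calculation finds an 8.7 kcal/mol reaction energy in electronic energy between the minima at the two ends of the path at B3LYP-D3(BJ)/def2-SVP in the gas phase. At this level and between these minima, the step lies uphill of the rough balance that the forecaster expected. This step's reaction energy is better taken from ωB97M-V/def2-TZVP, which on the same geometries gives +17.7 kcal/mol.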